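The bonds to be made and broken are read between the named atoms of the reaction as drawn, `[BH3-:6][NH3+:3].C[C:7](c1ccoc1)=[O:8]>>[BH2:6][NH2:3].C[C@H:7](c1ccoc1)[OH:8]`. As drawn, from left to right, this step is a transfer of two hydrogens from an amine borane to a carbonyl group. The amine borane `[BH3-:6][NH3+:3]` is a boron atom B6 joined to a nitrogen atom N3 by B6-N3, drawn with a formal negative charge on B6 and a formal positive charge on N3. Each of the two atoms bears three hydrogens: H6 is one of those on B6, and H3 is one of those on N3. The ketone `C[C:7](c1ccoc1)=[O:8]` has its carbonyl carbon C7 doubly bonded to O8. C7 also bears a methyl group and a furan ring, a ring of five atoms with one oxygen, attached through a ring carbon that is not bonded to the ring oxygen. Two bonds break, B6-H6 and H3-N3, and two form, H6-C7 and H3-O8. C7-O8 drops to a single bond. New in the alcohol `C[C@H:7](c1ccoc1)[OH:8]` are the former H6 on C7, now a stereocentre as drawn, and the hydroxyl group of O8 and the former H3. In `[BH2:6][NH2:3]`, B6 and N3 each bear two hydrogens and no formal charge.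

One level throughout, B3LYP-D3(BJ)/def2-SVP, gas phase, geometries and harmonic frequencies included; in this class two molecules meet at the saddle point; each barrier is taken from the separated molecules. At absolute zero the vibrations still hold energy, the zero-point energy; its change up to the saddle point corrects the electronic barrier. In electronic energy the barrier is 3.7 kcal/mol, with zero-point energy 2.5 kcal/mol: this step's correction comes to -1.2 kcal/mol. Four in five of 39 counted steps of the class show a correction from -1.5 kcal/mol to -0.5 kcal/mol, median -1.1 kcal/mol; this step's correction lies inside that range. To estimate a further step of this class, take 1.1 kcal/mol off its electronic barrier and expect to be within 0.6 kcal/mol, as for at least four in five counted steps. Checked on this step itself: 2.6 kcal/mol from the rule, 2.5 kcal/mol from the calculation, a distance of 0.1 kcal/mol, inside the margin.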